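Which bonds do you have to make and break in `C[C@@H:1]([O:5]O)[C@@H:7](C)[NH2:9]>>C[C@H:1]([NH2:9])[C@H:7](C)[O:5]O`? C1-N9 and C7-O5 form, C1-O5 and C7-N9 break. The steps of one class all share one pattern of changing bonds between the same elements; in this step a carbon-nitrogen bond forms, a carbon-oxygen bond forms, a carbon-nitrogen bond breaks and a carbon-oxygen bond breaks; the members are steps that start from one molecule, taken from two public data sets and computed anew. In the steps of one class the same bonds change and the same ones share an atom; the members have at most 10 non-hydrogen atoms. What are you looking at in the reactant? It is an open chain of four carbons, and C1 and C7 are its two inner atoms, bonded to each other. Each of the two bears one methyl group and one hydrogen, and each is a stereocentre. What sits on C1? A hydroperoxy group, bound through O5, whose second oxygen ends in a hydrogen. What sits on C7? A primary amino group, with N9 as its nitrogen and two hydrogens on it. At the saddle point the reacting atoms C1, C7, O5 and N9 form a ring of four atoms. In the product, C1 bears the amino group through N9, and C7 bears the hydroperoxy group through O5. Compare the two sides atom by atom and you find the same connectivity, with the opposite stereo marks at both carbons: as drawn, the product is the mirror image of the reactant. Both barriers are electronic energies in the gas phase, counted from the minimum at the reactant end of the path, on geometries from B3LYP-D3(BJ)/def2-SVP. From B3LYP-D3(BJ)/def2-SVP to ωB97M-V/def2-TZVP this step's barrier goes from 76.8 kcal/mol to 74.5 kcal/mol: by -2.3 kcal/mol. Its class, 107 steps computed alike, has a median of +1.4 kcal/mol for that change, with eight of ten from -1.9 kcal/mol to +6.9 kcal/mol: this step lies under the lower end of that span. Here the allowance outweighs the class's median move, +1.4 kcal/mol; for a next step computed alike expect the barrier at ωB97M-V/def2-TZVP within 5.5 kcal/mol of its barrier at B3LYP-D3(BJ)/def2-SVP plus the class's median: in the class itself that held for eight of ten or more of the steps. With nothing added this step's barriers at B3LYP-D3(BJ)/def2-SVP and at ωB97M-V/def2-TZVP lie 2.3 kcal/mol apart; the sum with the median, 78.2 kcal/mol, is 3.7 kcal/mol off, within the allowance; for this one step adding the median widens the miss; that allowance is the span's longer side from the median: a step can lie beyond the end nearer the median and within the allowance. This step belongs to the 107 steps counted.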